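Begin at the reactant end of the path, where nothing has yet changed and only the drawing can be trusted: `c1ccc([C:5]#[N+:3][S-:7])cc1.CC(=O)[C:6](C)=[CH2:2]>>CC(=O)[C@:6]1(C)[C:5](c2ccccc2)=[N:3][S:7][CH2:2]1`. As drawn, from left to right, this step is a 1,3-dipolar cycloaddition of a nitrile sulfide to an alkene.

Check that drawing atom by atom. In the nitrile sulfide, C5 carries the phenyl ring and is joined by a triple bond to N3, and N3 is joined to S7, with a formal positive charge on N3 and a formal negative charge on S7. In the alkene, C6 carries a methyl group and an acetyl group and is joined by a double bond to the methylene end C2. Across the arrow, C5 is bonded to C6, S7 is bonded to C2, and the phenyl ring stays on C5. Two bonds form, then: C5-C6 and S7-C2. C6-C2 drops to a single bond, and C5-N3, drawn triple on the left, is drawn double on the right. Walk round the new ring to test it: C6 to C5, C5 to N3, N3 to S7, S7 to C2, C2 back to C6. The product holds a five-membered ring, and no formal charge remains in it.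

A drawing says which atoms end up bonded. It says nothing on how high the path climbs or where along it the summit lies. Those are matters for the calculation, and its terms need settling ahead of any number. Unless something else is named, barriers are counted from the complex of the two partners and given in electronic energy, in the gas phase, at B3LYP-D3(BJ)/def2-SVP. Charges are IAO charges and bond orders are Wiberg bond orders in the IAO basis.

Now the two pairs of atoms that must meet. How far apart do C5 and C6 stand, and S7 and C2, on the way up? The point at 23% of the stretch of the path in which the bonds change has an electronic energy at B3LYP-D3(BJ)/def2-SVP in the gas phase of 9.6 kcal/mol above the complex of the two partners, with 2.62 Å for C5-C6 (bond order 0.07), 2.68 Å for S7-C2 (0.18).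

Where does the transition state lie? The transition state is reached at 46% of the stretch of the path in which the bonds change. And how high does it stand? The calculation gives a barrier that comes to 13.2 kcal/mol in electronic energy above the complex of the two partners at B3LYP-D3(BJ)/def2-SVP in the gas phase. Beside it comes a barrier that comes to 14.0 kcal/mol in electronic energy above the complex of the two partners at ωB97M-V/def2-TZVP//B3LYP-D3(BJ)/def2-SVP in the gas phase. How far have the bond changes come at that point? Judged by how far the bond changes have come at the transition state, 33% on average (under 40% early, over 60% late), the transition state is early; the per cent of the stretch says where it lies on the way, which is another measure. The path has a single stage.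

Look again at C5-C6 and S7-C2. What has become of those two distances past the transition state? The point at 98% of the stretch of the path in which the bonds change has an electronic energy at B3LYP-D3(BJ)/def2-SVP in the gas phase of 17.7 kcal/mol below the complex of the two partners, with 1.64 Å for C5-C6 (bond order 0.88), 1.96 Å for S7-C2 (0.92). The point at 98% of that stretch is not the path's end: its energy stands 11.0 kcal/mol above the minimum at the product end of the path. For the step as drawn, the calculation yields a reaction energy of -28.7 kcal/mol in electronic energy between the minima at the two ends of the path at B3LYP-D3(BJ)/def2-SVP in the gas phase. This step's reaction energy is better taken from ωB97M-V/def2-TZVP, which on the same geometries gives -39.8 kcal/mol.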